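In the step `[CH:7](COc1c(-c2ccccc2)c(=O)n(c(CC(C)C)[c:8]1)C)=[CH2:3]>>c1(CC(C)C)n(c(=O)c(-c2ccccc2)c2OC[CH:7][CH2:3][c:8]21)C`, the ring carbon C8 carries no hydrogen, and its two ring neighbours bear the isobutyl group and the allyloxy group. Within the allyl group, C7 is bonded to the methylene next to oxygen and is double-bonded to the terminal methylene carbon C3. In kind, the step is a six-membered ring closure by an aryl radical on an allyl group. The new bond C3-C8 forms between C8 and that terminal methylene. C3-C7 drops to a single bond, and C7 in the product bears the unpaired electron.

The forecaster reasoned that an aryl-type sigma radical should be very reactive because its unpaired electron has substantial s character. It reasoned that the new carbon-carbon sigma bond should be strong. The barrier should then come mainly from geometry, with the short tether having to bring C3 to the radical orbital while the alkene pi system turned to face it. The forecaster expected an early transition state, so the length of the forming C3-C8 bond should be close to typical values for aryl radical additions to alkenes.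

The allyl double bond shows C3-C7 of length 1.32 Å in the path's first minimum. The calculation shows C3-C8 of length 2.31 Å at the saddle point, alongside C3-C7 measuring 1.34 Å in the transition state. The forecast of 2.35 Å for C3-C8 is 0.04 Å longer than the calculated value. The closed ring has C3-C8 measuring 1.51 Å at the end of the path, with C3-C7 at 1.49 Å at the product end.

How high is the climb? For the energies, the zero is the minimum at the start of the path, in gas-phase electronic energy. Both energies and geometries are those of a neural network potential named OrbMol v2. The closure has a barrier of 7.8 kcal/mol. The blind guess of 7.5 kcal/mol for the barrier lies 0.3 kcal/mol under the calculated value. The step comes with a -35.9 kcal/mol reaction energy from one end of the path to the other. A single initial conformer lies behind the barrier. The potential was trained to match ωB97M-V in def2-TZVPD.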